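Five atoms make up the ring in which the bonds change at the transition state of this reaction: `CC(C)/[CH:7]=[S+:1]/[O-:9].C[C:4]#[C:2]c1ccco1>>CC(C)[C@@H:7]1[S:1][O:9][C:2](c2ccco2)=[C:4]1C`. Three of the five, C7, S1 and O9, come from one partner, and the other two, C4 and C2, come from the other. When I plan a ring synthesis, I begin by finding the ends that have to meet. In the sulfur partner, C7 is double-bonded to S1, and S1 holds O9 by a single bond. As drawn, S1 has a formal plus charge and O9 a formal minus charge. C7 carries one hydrogen and an isopropyl group. That gives a chain of three atoms with C7 and O9 as its ends. The other partner is an alkyne with two different ends: C4 carries a methyl group, and C2 carries a furan ring, attached through the furan carbon next to the ring oxygen. Two chain ends and two alkyne ends can be paired in two ways, and the drawn product is one of them. C7 joins the methyl-bearing C4, and O9 joins the furan-bearing C2. Every atom of both partners stays in the product, `C[C:4]1=[C:2](c2ccco2)[O:9][S:1][C@H:7]1C(C)C`. This product is a five-membered ring that runs from C7 to S1, O9, C2, C4 and back to C7. The double bond of that ring lies between C2 and C4, with the furan ring on one carbon and the methyl group on the other. S1 now has two single bonds, one to C7 and one to O9, and the formal charges are gone. C7 keeps its hydrogen and its isopropyl group and is a stereocentre as drawn.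

No structure was relaxed in a solvent: each number there rests on single points at the gas-phase geometries and is set against the gas phase; energies are electronic, at B3LYP-D3(BJ)/def2-SVP, the barrier counted from the complex of the two partners; 0.5 kcal/mol or less counts as about the same. The calculation gives this step a barrier of 21.7 kcal/mol in the gas phase. The conductor-like model lowers the barrier by 1.0 kcal/mol in acetonitrile and lowers it by 0.4 kcal/mol in toluene: the second counts as about the same as in the gas phase. SMD lowers the barrier by 0.7 kcal/mol in acetonitrile and leaves it unchanged to the tenth of a kcal/mol in toluene: the second counts as about the same as in the gas phase. Which of the two continuum models is used, the conductor-like one or SMD, moves the barrier by no more than 0.5 kcal/mol for either solvent. Charges are IAO charges. The labelled atoms are C7, the carbon with the isopropyl group, then S1, O9, C4, the carbon with the methyl group, and C2, the carbon with the furan ring; at these atoms C7-C4 and O9-C2 form, C7-S1 drops to a single bond, C4-C2 drops to a double bond, and S1-O9 is drawn single on both sides. Signs aside, the labelled atoms bear 0.39 e less charge at the transition state than at the reactant end of the path. In every 100 steps computed alike whose labelled atoms bear over 0.10 e less charge, signs aside, at the transition state, acetonitrile in the conductor-like model lowers the barrier in 31, raises it in 34 and leaves it about the same in 35: this step belongs to the 31 with the lower barrier; in SMD acetonitrile lowers this step's barrier. With the geometries unchanged, a better level, ωB97M-V/def2-TZVP, gives this step a gas-phase barrier of 30.0 kcal/mol.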